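`C[Si](C)(C)C[C@@H:4]1[CH:3]=[CH:2][CH2:5][O:6][S@:8]1=O>>C[Si](C)(C)C/[CH:4]=[CH:3]/[CH:2]=[CH2:5].O=[S:8]=[O:6]`

`CC(=O)c1ccc([C@H:4]2[CH:3]=[CH:2][CH2:5][O:6][S@@:8]2=O)cc1>>CC(=O)c1ccc(/[CH:4]=[CH:3]/[CH:2]=[CH2:5])cc1.O=[S:8]=[O:6]`

Each of the two reactions drawn here, read from left to right, is a retro-hetero-Diels-Alder loss of sulfur dioxide from a sultine to a diene.

Same in both: the ring and everything that happens to it. The (trimethylsilyl)methyl member and the 4-acetylphenyl member each start as a six-membered ring running C4, C3, C2, C5, O6, S8, with S8 bonded back to C4. C3 and C2 share the ring's carbon-carbon double bond, C5 is a methylene carbon bonded to O6, and S8 also carries a second oxygen outside the ring, through a double bond. C4 and S8 are both stereocentres, each drawn with a set configuration.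

Two bonds break: C4-S8 and C5-O6. No bond forms between atoms that start apart. The other changes fall on bonds already there: C3-C2 drops to a single bond, while C4-C3, C2-C5 and O6-S8 each rise to a double bond.

The one change between the members is the group on C4, which sits directly on a reacting atom, one whose bond to S8 breaks. In the (trimethylsilyl)methyl member that group is a methylene carbon carrying a trimethylsilyl group, with silicon two bonds from C4. In the 4-acetylphenyl member it is a benzene ring attached to C4 through one ring carbon, with an acetyl group at the para position.

The products are sulfur dioxide, holding S8, O6 and the second oxygen, and a diene on the chain C4, C3, C2, C5, with the group at C4, a methylene end at C5, and the C4-C3 double bond drawn trans.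

The barriers are given at B3LYP-D3(BJ)/def2-SVP, in the gas phase, all of them; the zero of both barriers is the reactant at its lowest located minimum; gaps of 1.0 kcal/mol or less are left uncalled; one set of geometries, from B3LYP-D3(BJ)/def2-SVP, serves both kinds of energy, and the harmonic frequencies come from there too; 298.15 K and 1 atm, ideal gas, are the conditions of the free energies.

In electronic energy one finds a barrier of 19.2 kcal/mol for the (trimethylsilyl)methyl member and of 17.3 kcal/mol for the 4-acetylphenyl member: the two lie 1.9 kcal/mol apart, and the 4-acetylphenyl member has the lower barrier.

The (trimethylsilyl)methyl member comes to a barrier of 16.5 kcal/mol in free energy, the 4-acetylphenyl member to one of 15.3 kcal/mol; the gap is 1.2 kcal/mol, and the lower barrier is the 4-acetylphenyl member's.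

Between electronic energy and free energy the two barriers move by -2.7 kcal/mol (the (trimethylsilyl)methyl member) and -2.0 kcal/mol (the 4-acetylphenyl member); the gap, the 4-acetylphenyl member's barrier less the (trimethylsilyl)methyl member's, goes from -1.9 kcal/mol to -1.2 kcal/mol: a move of 0.7 kcal/mol.

Across 289 counted pairs of 249 reactions in this class, a barrier's move has a median size of 1.9 kcal/mol, a gap's move one of 0.3 kcal/mol, and eight of ten gaps move by no more than 0.6 kcal/mol; where the gap is called in electronic energy, in 148 pairs, the order holds in free energy in 138, turns in none and is too close to call in 10; the count takes in this pair too.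

Should a further pair of this class come up, the estimate of the gap in free energy is the gap in electronic energy, to within 0.6 kcal/mol in eight cases of ten; a barrier by itself moves by 1.9 kcal/mol in the median, at least twice as far as a gap (0.3 kcal/mol); these numbers leave aside how near the harmonic treatment comes to the truth.

The gap of this pair moves by 0.7 kcal/mol, which lies beyond the 0.6 kcal/mol that covers eight cases of ten; the pair's order holds: the 4-acetylphenyl member has the lower barrier in electronic energy and in free energy.

How often such an estimate holds was counted on some computed cases of the class; for further cases it may hold less often.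

With the geometries unchanged, a better level, ωB97M-V/def2-TZVP, gives electronic barriers of 24.8 kcal/mol for the (trimethylsilyl)methyl member and 25.4 kcal/mol for the 4-acetylphenyl member. By those values the two barriers are too close to rank. In free energy, by the same corrections as above, they become 22.1 kcal/mol for the (trimethylsilyl)methyl member and 23.4 kcal/mol for the 4-acetylphenyl member, so there the (trimethylsilyl)methyl member has the lower barrier, the reverse of the order found above.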